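I start with what the forecaster could see: the two drawn structures, the list of bonds that change, and the question. It saw no energy, no distance and no bond order. I hold myself to the same start.

The reactant is `C[C:3](/[CH:7]=[N:5]\N)=[C:8](\C)N`. The product is `C[C@@:3]12[N:5](N)[C@@H:7]1[C@:8]2(C)N`. I read the chain as C8, C3, C7, N5. C8 carries a methyl group and an amino group. C3 carries a methyl group. C7 carries one hydrogen. N5 carries an amino group.

Two bonds are new. C8-C7 forms. C3-N5 forms. In the drawing, C8-C3 drops to a single bond, and C7-N5 drops to a single bond. C3 and C7 stay bonded throughout, so two three-membered rings share that bond in the product. The four reacting atoms make a ring of four at the saddle point.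

Now the forecast. The forecaster reasoned that two double bonds would be traded for two weak, bent single bonds in a small bicyclic core. It reasoned that the step should therefore cost energy overall, and that the transition state should lie toward the product side. The forecaster held that such a closure could not pass smoothly and would need a heavily distorted geometry. It expected a barrier set by that distortion and by the cost of building the two small rings. The forecaster thought that the amino groups on C8 and N5 would polarize the chain, so that the two new bonds could form with different timing. It pictured C3 attacking N5 as a partly polar step. It expected C3-N5 to be the more advanced contact at the saddle point, and it expected C8-C7 to be still long there.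

I turn to the geometry. The calculation finds C8-C7 at 1.51 Å and C3-N5 at 2.22 Å at the transition state. For reference, the product has C8-C7 measuring 1.50 Å at the product end of the path and C3-N5 measuring 1.45 Å.

Next I ask how far each bond has gone. A definition is needed here: by bond order is meant the Wiberg bond order in the IAO basis, by charge the IAO charge, at B3LYP-D3(BJ)/def2-SVP. The calculation gives a bond order of 0.91 for C8-C7 at the transition state and a bond order of 0.30 for C3-N5. In terms of progress, C8-C7 has covered 96% of the way to its product bond order, while C3-N5 has covered 27% of the way to its product bond order. The guess that C3-N5 would be the more advanced contact does not hold. The two old double bonds show a bond order of 1.01 for C8-C3 and a bond order of 1.34 for C7-N5.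

What moves at the saddle point? The calculation gives a single imaginary frequency of 419i cm-1. Within that mode, C3-N5 makes up 99% of the stretching of the two forming bonds in the imaginary mode. As for the sequence, along the path C8-C7 changes before C3-N5. As for the shape, the path runs in one stage.

Now the height. On conventions: what follows is electronic energy at M06-2X/def2-TZVP on geometries from B3LYP-D3(BJ)/def2-SVP in the gas phase wherever nothing else is named, with each barrier counted from the minimum at the reactant end of the path. The calculation gives a barrier of 88.3 kcal/mol in electronic energy above the minimum at the reactant end of the path at M06-2X/def2-TZVP//B3LYP-D3(BJ)/def2-SVP in the gas phase. Across the methods, the same saddle point gives a barrier in electronic energy above the minimum at the reactant end of the path in the gas phase of 90.5 kcal/mol at B3LYP-D3(BJ)/def2-SVP, 87.3 kcal/mol at ωB97M-V/def2-TZVP and 88.3 kcal/mol at M06-2X/def2-TZVP. From end to end the calculation gives a reaction energy of 45.8 kcal/mol in electronic energy between the minima at the two ends of the path at M06-2X/def2-TZVP//B3LYP-D3(BJ)/def2-SVP in the gas phase.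

I go through the guesses one at a time. On the height: the blind forecast of 48.0 kcal/mol for the barrier in electronic energy above the minimum at the reactant end of the path at M06-2X/def2-TZVP//B3LYP-D3(BJ)/def2-SVP in the gas phase came out 40.3 kcal/mol too low. On the carbon-carbon contact: the blind forecast of 2.15 Å for C8-C7 at the transition state came out 0.64 Å too long. On the carbon-nitrogen contact: the forecast of 1.95 Å for C3-N5 came out 0.27 Å too short. On the place of the saddle point along the path: the blind forecast that the transition state would be late holds: the transition state is late.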